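The bonds that have to be made and broken are named by the atom labels of the reaction `C[NH:3][CH:5]=O.N/[CH:9]=[N:2]\O>>C[NH:3][N:2](O)[CH:9](N)[CH:5]=O`. A carbon-carbon bond forms, a nitrogen-nitrogen bond forms, a carbon-nitrogen bond breaks and a carbon-nitrogen double bond becomes a single bond: this step and the other members of its class, steps that start from two molecules, taken from a public data set and computed anew, share this pattern of bonds. Of a structure only the changing bonds, and which of them have an atom in common, decide on membership; 10 non-hydrogen atoms is the largest member's size. One molecule, `C[NH:3][CH:5]=O`, is a formamide carrying a methyl group on its nitrogen. N3 bears that methyl group, one hydrogen and the carbonyl carbon C5, and C5 bears one hydrogen and a doubly bonded oxygen. The other molecule, `N/[CH:9]=[N:2]\O`, is an amidoxime. C9 bears an amino group and one hydrogen and is doubly bonded to N2, and N2 bears a hydroxyl group. N3-C5 breaks, C5-C9 forms and N3-N2 forms, so the two atoms of the amide link add across C9-N2, which drops to a single bond. At the saddle point the reacting atoms N3, C5, C9 and N2 form a ring of four atoms. In the product, `C[NH:3][N:2](O)[CH:9](N)[CH:5]=O`, N2 bears the hydroxyl group, C9 and N3; N3 bears the methyl group, one hydrogen and N2; C9 bears the amino group, one hydrogen, N2 and C5; C5 is now an aldehyde carbon, with its hydrogen and oxygen, bound to C9. The geometries come from B3LYP-D3(BJ)/def2-SVP; the barriers, electronic energies in the gas phase, count from the separated molecules. The barrier of this step: 86.0 kcal/mol at B3LYP/def2-SVP; 80.3 kcal/mol at B3LYP-D3(BJ)/def2-SVP; the move, -5.7 kcal/mol. The 44 steps of its class computed alike show -6.6 kcal/mol in the median for that change, eight of ten between -7.7 kcal/mol and -5.5 kcal/mol: this step lies inside that span. For a next step computed alike expect the barrier at B3LYP-D3(BJ)/def2-SVP within 1.1 kcal/mol of its barrier at B3LYP/def2-SVP plus the class's median: it held in eight of ten or more of these steps. 5.7 kcal/mol is this step's miss with nothing added, 0.9 kcal/mol its miss with the median added (86.0 kcal/mol gives 79.4 kcal/mol, against 80.3 kcal/mol at B3LYP-D3(BJ)/def2-SVP); the second is within the allowance. The 44 steps counted include this step.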